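As drawn, the reaction is `N#Cc1ccc([N:5]=[N+:6]=[N-:2])cc1.c1coc([C:1]#[CH:4])n1>>N#Cc1ccc(-[n:5]2[n:6][n:2][cH:4][c:1]2-c2ncco2)cc1`. N5 of the azide carries a benzene ring with a cyano group in the para position, and N2 is the free terminal nitrogen. C1 of the alkyne carries an oxazole ring, attached through the ring carbon between oxygen and nitrogen, while C4 carries only hydrogen. Two bonds form, N5-C1 and N2-C4. The product holds a five-membered ring of three nitrogens and two carbons, with the benzene ring and the oxazole on adjacent ring atoms.

The step drawn here, read from left to right, is a 1,3-dipolar cycloaddition of an azide to an alkyne.

The forecaster reasoned that the cyano group would withdraw density from the azide and that the oxazole would be modestly electron poor. Neither molecule should then be strongly polarized toward the other. The azide should have to bend and the alkyne should have to lose linearity before the new bonds develop. Conjugation of the alkyne with the oxazole should stabilise the reactant and add to the barrier. For the overall change, the forecaster reasoned that converting the triple bond and the azide into the new ring would release energy through two new sigma bonds. The forecaster expected partial loss of the alkyne's conjugation to trim that release.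

Unless something else is named, barriers are counted from the separated molecules and given in electronic energy, in the gas phase, at ωB97M-V/def2-TZVP//B3LYP-D3(BJ)/def2-SVP. The calculation arrives at a barrier of 18.3 kcal/mol at ωB97M-V/def2-TZVP//B3LYP-D3(BJ)/def2-SVP in the gas phase, in electronic energy, above the separated molecules. The blind forecast of 22.5 kcal/mol for the barrier in electronic energy above the separated molecules at ωB97M-V/def2-TZVP//B3LYP-D3(BJ)/def2-SVP in the gas phase turned out 4.2 kcal/mol too high.

That figure is one of several for the same saddle point. With zero-point energy included, the step stands at a barrier of 18.7 kcal/mol at ωB97M-V/def2-TZVP//B3LYP-D3(BJ)/def2-SVP in the gas phase, in electronic energy with zero-point energy, above the separated molecules. The enthalpy of activation is the enthalpy difference between saddle point and reactants: electronic energy plus zero-point and thermal energy plus the pressure-volume term. In enthalpy, the step has a barrier of 18.5 kcal/mol at ωB97M-V/def2-TZVP//B3LYP-D3(BJ)/def2-SVP in the gas phase, in enthalpy, above the separated molecules. Passing to free energy, the calculation shows a barrier of 30.8 kcal/mol at ωB97M-V/def2-TZVP//B3LYP-D3(BJ)/def2-SVP in the gas phase, in free energy (harmonic, 1 atm), above the separated molecules. A change of standard state gives a barrier of 28.9 kcal/mol at ωB97M-V/def2-TZVP//B3LYP-D3(BJ)/def2-SVP in the gas phase, in free energy (harmonic, 1 M), above the separated molecules. A separate treatment of the low modes brings a barrier of 32.3 kcal/mol at ωB97M-V/def2-TZVP//B3LYP-D3(BJ)/def2-SVP in the gas phase, in free energy (low modes after Grimme, 1 atm), above the separated molecules. With the standard state changed as well, the figure is a barrier of 30.4 kcal/mol at ωB97M-V/def2-TZVP//B3LYP-D3(BJ)/def2-SVP in the gas phase, in free energy (low modes after Grimme, 1 M), above the separated molecules.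

The next question is the level of theory. One set of structures, the saddle point and the minima on both sides as optimised at B3LYP-D3(BJ)/def2-SVP, gives a barrier in electronic energy above the separated molecules in the gas phase of 12.1 kcal/mol at B3LYP-D3(BJ)/def2-SVP, 17.9 kcal/mol at B3LYP/6-31G(d), 15.5 kcal/mol at B3LYP-D3(BJ)/def2-TZVP, 20.0 kcal/mol at ωB97X-D/def2-TZVP and 18.3 kcal/mol at ωB97M-V/def2-TZVP. Taking the geometry's own level as reference, from B3LYP-D3(BJ)/def2-SVP to B3LYP/6-31G(d)//B3LYP-D3(BJ)/def2-SVP the barrier, counted from the separated molecules, rises by 5.8 kcal/mol; both barriers are in electronic energy in the gas phase. In the same comparison, from B3LYP-D3(BJ)/def2-SVP to B3LYP-D3(BJ)/def2-TZVP//B3LYP-D3(BJ)/def2-SVP the barrier, counted from the separated molecules, rises by 3.4 kcal/mol; both barriers are in electronic energy in the gas phase. A third comparison completes the set: from B3LYP-D3(BJ)/def2-SVP to ωB97X-D/def2-TZVP//B3LYP-D3(BJ)/def2-SVP the barrier, counted from the separated molecules, rises by 7.9 kcal/mol; both barriers are in electronic energy in the gas phase.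

Continuum solvent comes last, and the first model enters here: going from the gas phase to a conductor-like polarizable continuum model of toluene at B3LYP-D3(BJ)/def2-SVP, in electronic energy, raises the barrier, counted from the separated molecules, by 1.2 kcal/mol. The other model of that solvent comes next: going from the gas phase to the SMD (solvation model based on density) continuum model of toluene at B3LYP-D3(BJ)/def2-SVP, in electronic energy, moves the barrier, counted from the separated molecules, by 0.1 kcal/mol: the two values count as about the same. With the second solvent, going from the gas phase to a conductor-like polarizable continuum model of acetonitrile at B3LYP-D3(BJ)/def2-SVP, in electronic energy, raises the barrier, counted from the separated molecules, by 2.2 kcal/mol. Its second model completes the series: going from the gas phase to the SMD (solvation model based on density) continuum model of acetonitrile at B3LYP-D3(BJ)/def2-SVP, in electronic energy, moves the barrier, counted from the separated molecules, by 1.0 kcal/mol: the two values count as about the same.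

The step ends with a -71.9 kcal/mol reaction energy at ωB97M-V/def2-TZVP//B3LYP-D3(BJ)/def2-SVP in the gas phase, in electronic energy, between the separate, relaxed molecules of the two sides. The blind forecast of -60.0 kcal/mol for the reaction energy in electronic energy between the separate, relaxed molecules of the two sides at ωB97M-V/def2-TZVP//B3LYP-D3(BJ)/def2-SVP in the gas phase turned out 11.9 kcal/mol too high. The path spans a -63.9 kcal/mol reaction energy at ωB97M-V/def2-TZVP//B3LYP-D3(BJ)/def2-SVP in the gas phase, in electronic energy, between the minima at the two ends of the path. Its companion figure is a -61.2 kcal/mol reaction energy at B3LYP-D3(BJ)/def2-SVP in the gas phase, in electronic energy, between the minima at the two ends of the path.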